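`COC(=O)[c:2]1c(=O)o[cH:7][cH:5][cH:3]1.COC[CH:9]=[CH2:1]`

Are C2-C9 and C7-C1 the bonds that have to be made, and does any bond have to be broken outright, in `COC(=O)[c:2]1c(=O)o[cH:7][cH:5][cH:3]1.COC[CH:9]=[CH2:1]>>COC[C@@H:9]1[C@@:2]2(C(=O)OC)C(=O)O[C@H:7]([CH:5]=[CH:3]2)[CH2:1]1`?

As drawn, from left to right, this step is a Diels-Alder reaction of a 2-pyrone with an alkene.

C2-C9 forms and C7-C1 forms, and each new bond joins the two molecules. No bond breaks outright; the other changes are changes of order.

What does each molecule bring? On the left, `COC(=O)[c:2]1[cH:3][cH:5][cH:7]oc1=O` is a six-membered ring of four labelled carbons, C2, C3, C5 and C7, closed by a ring oxygen and a carbonyl carbon. Its diene runs from C2 to C7. The alkene `[CH2:1]=[CH:9]COC` offers its double bond C9-C1.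

What sits at the four reacting atoms? C2 holds a methyl ester group and the ring carbonyl carbon, and it has no hydrogen. C7 holds the ring oxygen and one hydrogen. C1 is a methylene end. C9 holds one hydrogen and a methoxymethyl group.

What becomes of the double bonds? C2-C3 drops to a single bond. C5-C7 drops to a single bond. C9-C1 drops to a single bond. C3-C5 rises to a double bond.

What stands on the right? The single product `COC[C@H:9]1[CH2:1][C@H:7]2[CH:5]=[CH:3][C@:2]1(C(=O)OC)C(=O)O2` is a bicyclic lactone with C2 and C7 as its bridgeheads. Three two-atom bridges link them: C3-C5 with its double bond, C9-C1, and the carbonyl carbon with the ring oxygen. The methoxymethyl group stands on C9, next to the ester-bearing C2, and the drawing fixes the configuration at C2, C7 and C9.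

By reaction energy is meant the difference between the separate, relaxed molecules of the two sides; the comparison is of electronic energies in the gas phase; both levels are run on one set of geometries, from B3LYP-D3(BJ)/def2-SVP.

This step's reaction energy is -29.6 kcal/mol at B3LYP-D3(BJ)/def2-SVP and -34.2 kcal/mol at ωB97M-V/def2-TZVP, a shift of -4.6 kcal/mol.

Over 317 counted steps of this class, shifts run from -6.4 kcal/mol to -4.2 kcal/mol in eight cases of ten, with a median of -5.2 kcal/mol; among those counted, this step lies inside that span.

With a further step of this class in hand, take 5.2 kcal/mol off its reaction energy at B3LYP-D3(BJ)/def2-SVP to estimate the one at ωB97M-V/def2-TZVP, with a margin of 1.2 kcal/mol, that span's farthest reach from its median; it is the shift's spread that the margin measures: how near either level comes to the true value is another matter.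

For this step the rule yields -29.6 kcal/mol less 5.2 kcal/mol, that is -34.8 kcal/mol; at ωB97M-V/def2-TZVP the calculation gives -34.2 kcal/mol; 0.6 kcal/mol apart, inside the margin.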